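`C/C=[C:2](N)/[C:6](=[CH:7]\C)[NH2:8]`

The bonds you have to make and break today lie among C2, C6 and C7 of this reaction: `C/C=[C:2](N)/[C:6](=[CH:7]\C)[NH2:8]>>C/C=[C:2](\N)[CH:7](C)[C-:6]=[NH2+:8]`. Its class: steps of two public data sets, computed anew, in which bonds between the same elements form, break and change their order in the same pattern. What are you looking at on the left? It is an open chain of six carbons with two carbon-carbon double bonds, and the single bond that joins them is C6-C2. C2 carries an amino group and a double bond to a carbon that bears a hydrogen and a methyl group. C6 carries the second amino group, whose nitrogen is N8, and a double bond to C7. C7 bears a hydrogen and a methyl group. Both ends of the chain are methyl groups, and the molecule has no formal charge.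

Which bond is made? C2-C7 forms. Which bond goes? C6-C2 breaks. On C2, then, C7 takes the place of C6. Two further bonds change their order: C6-N8 rises to a double bond, and C6-C7 drops to a single bond. Does any hydrogen change its atom? No: each hydrogen stays where it is drawn. What happens at the saddle point? There, C2, C6 and C7 form a ring of three atoms, and the changing bond C6-N8 lies outside it.

So what is new on the right? C7 is now a saturated carbon holding C2, C6, a hydrogen and a methyl group. C6 has two neighbours, C7 and N8, and a formal negative charge. N8, with its two hydrogens, has a formal positive charge.

On geometries from B3LYP-D3(BJ)/def2-SVP throughout: electronic energies in the gas phase, with barriers from the minimum at the reactant end of the path. This step's barrier is 72.8 kcal/mol at M06-2X/def2-TZVP and 72.7 kcal/mol at ωB97M-V/def2-TZVP: it moves by -0.1 kcal/mol. Of its class 116 steps are computed alike: for them that move has a median of -0.3 kcal/mol, and eight of ten lie between -1.1 kcal/mol and +0.6 kcal/mol: this step lies inside that span. A small median move, -0.3 kcal/mol: what counts on a next step of this class computed alike is the allowance, 0.9 kcal/mol around the barrier at M06-2X/def2-TZVP with the median added: it held in eight of ten or more of these steps. For this step the sum is 72.5 kcal/mol and the barrier at ωB97M-V/def2-TZVP 72.7 kcal/mol: 0.2 kcal/mol apart, within the allowance; without the median added the miss is 0.1 kcal/mol; this step is itself among the 116 steps counted.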